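How far does the barrier of this step differ from one level of theory to another?

Start with the reaction as drawn: `C[N:4](O)[CH2:8][C:1](C)(C)[C:6](=O)O>>C[C:1](C)=[CH2:8].C[N:4](O)[C:6](=O)O`. On the left, N4 carries a methyl group and a hydroxy group, and it is joined to the methylene carbon C8. Next to C8 stands C1, which bears two methyl groups and the carboxylic acid carbon C6. On the right, N4 has kept its methyl and hydroxy groups and now holds C6, while C1 and C8 make up the small molecule with the double bond. So the N4-C6 bond forms, C1-C6 breaks, C8-N4 breaks, and C1-C8 rises to a double bond, all in the same step. At the saddle point the reacting atoms N4, C8, C1 and C6 form a ring of four atoms.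

The saddle point and the minima on both sides of it were optimised at B3LYP-D3(BJ)/def2-SVP. The levels M06-2X/def2-TZVP and ωB97M-V/def2-TZVP are single points on those geometries. How high is the barrier at the level of the geometries? And what does each of the other two levels give for this same saddle point?

Before any energy, the convention: barriers are counted from the minimum at the reactant end of the path; unless something else is named they are given in electronic energy, in the gas phase, at B3LYP-D3(BJ)/def2-SVP. For the four-membered saddle point, the calculation arrives at a barrier in electronic energy above the minimum at the reactant end of the path at B3LYP-D3(BJ)/def2-SVP in the gas phase that comes to 63.3 kcal/mol. Between the two ends of the step stands a reaction energy of 9.5 kcal/mol in electronic energy between the minima at the two ends of the path at B3LYP-D3(BJ)/def2-SVP in the gas phase.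

Now take the other levels in turn, beginning with M06-2X/def2-TZVP. Its single point on the saddle point yields a barrier in electronic energy above the minimum at the reactant end of the path at M06-2X/def2-TZVP//B3LYP-D3(BJ)/def2-SVP in the gas phase that comes to 67.3 kcal/mol. For the two ends of the step it yields a reaction energy of 10.2 kcal/mol in electronic energy between the minima at the two ends of the path at M06-2X/def2-TZVP//B3LYP-D3(BJ)/def2-SVP in the gas phase. What is the shift? In electronic energy in the gas phase, the change from B3LYP-D3(BJ)/def2-SVP to M06-2X/def2-TZVP//B3LYP-D3(BJ)/def2-SVP raises the barrier, counted from the minimum at the reactant end of the path, by 4.1 kcal/mol.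

The remaining level is ωB97M-V/def2-TZVP. On the saddle point it yields a barrier in electronic energy above the minimum at the reactant end of the path at ωB97M-V/def2-TZVP//B3LYP-D3(BJ)/def2-SVP in the gas phase that comes to 67.5 kcal/mol. For the two ends of the step the computed value is a reaction energy of 11.4 kcal/mol in electronic energy between the minima at the two ends of the path at ωB97M-V/def2-TZVP//B3LYP-D3(BJ)/def2-SVP in the gas phase. And the shift here? In electronic energy in the gas phase, the change from B3LYP-D3(BJ)/def2-SVP to ωB97M-V/def2-TZVP//B3LYP-D3(BJ)/def2-SVP raises the barrier, counted from the minimum at the reactant end of the path, by 4.3 kcal/mol.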